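`C/[C:8](=[CH:4]/[C:9](C(F)(F)F)=[O:3])[O:2][C:5](=O)c1ccccc1F>>C[C:8](/[CH:4]=[C:9](/C(F)(F)F)[O:3][C:5](=O)c1ccccc1F)=[O:2]`

`C/[C:8](=[CH:4]/[C:9](C(F)(F)F)=[O:3])[O:2][C:5](=O)c1ccc(Br)cc1>>C[C:8](/[CH:4]=[C:9](/C(F)(F)F)[O:3][C:5](=O)c1ccc(Br)cc1)=[O:2]`

The two reactions drawn here belong to one class: read from left to right, each is a 1,5-shift of an acyl group between the two oxygens of an enol ester of a 1,3-dicarbonyl compound.

The same backbone runs through the 2-fluorophenyl member and the 4-bromophenyl member. A methyl group stands on C8, which carries O2 and is double-bonded to C4; C4 bears one hydrogen and is joined to C9; C9 carries a trifluoromethyl group and is double-bonded to O3. O2 is bonded to the acyl carbon C5, which has its own carbonyl oxygen and an aryl ring. Each reactant is an enol ester in which O2 is the ester oxygen and O3 the oxygen of a trifluoromethyl ketone. In both reactions O3-C5 forms and O2-C5 breaks, so the acyl group ends on O3. In the same step C8-O2 rises to a double bond, O3-C9 drops to a single bond, C4-C8 drops to a single bond and C9-C4 rises to a double bond. The one group that is changed is the aryl ring on C5, an atom that both gains and loses a bond: the 2-fluorophenyl member has fluorine on the ring carbon next to the one bonded to C5, and the 4-bromophenyl member has bromine on the ring carbon opposite it. Each product is again an enol ester: C8 is a ketone carbon bearing the methyl group, and O3, on C9 beside the trifluoromethyl group, carries the acyl group with its aryl ring.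

Every barrier below is an electronic energy in the gas phase; gaps of 1.0 kcal/mol or less are left uncalled; for either member a barrier is the height above the reactant at its lowest located minimum; no structure is optimised anew for either level: the geometries are those of B3LYP-D3(BJ)/def2-SVP. The 2-fluorophenyl member comes to a barrier of 13.8 kcal/mol at B3LYP-D3(BJ)/def2-SVP, the 4-bromophenyl member to one of 16.0 kcal/mol, a gap of 2.2 kcal/mol with the 2-fluorophenyl member as the lower. At B3LYP-D3(BJ)/def2-TZVP one finds a barrier of 14.6 kcal/mol for the 2-fluorophenyl member and of 16.0 kcal/mol for the 4-bromophenyl member; between the two lies a gap of 1.4 kcal/mol, the 2-fluorophenyl member being the lower. The 2-fluorophenyl member's barrier moves by +0.8 kcal/mol from B3LYP-D3(BJ)/def2-SVP to B3LYP-D3(BJ)/def2-TZVP, the 4-bromophenyl member's by 0.0 kcal/mol; the gap, the 4-bromophenyl member's barrier less the 2-fluorophenyl member's, goes from +2.2 kcal/mol to +1.4 kcal/mol: a move of 0.8 kcal/mol. Taking the counted pairs of the class together, 311 pairs of 235 reactions, a single barrier moves by a median of 0.3 kcal/mol, the gap of a pair by a median of 0.3 kcal/mol, signs left aside; eight of ten gaps stay within 0.7 kcal/mol; where the gap is called at B3LYP-D3(BJ)/def2-SVP, in 175 pairs, the order holds at B3LYP-D3(BJ)/def2-TZVP in 144, turns in none and is too close to call in 31; this pair is among those counted. As for a further pair of this class, the gap at B3LYP-D3(BJ)/def2-SVP stands for the gap at B3LYP-D3(BJ)/def2-TZVP, give or take 0.7 kcal/mol in eight cases of ten; a barrier by itself moves by 0.3 kcal/mol in the median, no further than a gap (0.3 kcal/mol); these numbers leave aside how near either level comes to the truth. For this pair the gap's move is 0.8 kcal/mol: beyond the 0.7 kcal/mol that covers eight cases of ten; and the order stands: the lower barrier is the 2-fluorophenyl member's at B3LYP-D3(BJ)/def2-SVP and at B3LYP-D3(BJ)/def2-TZVP.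

How often such an estimate holds was counted on some computed cases of the class; for further cases it may hold less often.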